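Let us start with what is drawn on the board. The first partner is `o1[cH:3][cH:8][cH:2][cH:5]1`, a five-membered ring with one oxygen; C3 and C5 are the two carbons next to that oxygen, and C8 and C2 sit between them. The second partner is `O=C1C=CC(=O)[CH:1]=[C:9]1F`, a six-membered ring with two carbonyl groups. C9 bears the fluorine, C1 bears a hydrogen, and each of them stands next to one of the carbonyl carbons. The other ring double bond of this partner carries only hydrogens and stays as it is in the product `O=C1C=CC(=O)[C@H:1]2[C@@H:5]3O[C@@H:3]([CH:8]=[CH:2]3)[C@@:9]12F`.

Reading across the arrow, two bonds form: C3-C9 forms and C5-C1 forms. C3-C8 drops to a single bond, C2-C5 drops to a single bond, and C9-C1 drops to a single bond, while C8-C2 rises to a double bond. The reacting atoms form a ring of six atoms at the transition state, and the approach we have is the endo one.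

Now the questions. How high is the barrier, and which barrier do we mean when we say that? We need a convention: energies are given in electronic energy at ωB97M-V/def2-TZVP//B3LYP-D3(BJ)/def2-SVP in the gas phase, unless something else is named, and a barrier is counted from the separated molecules. On that footing the saddle point stands for a 17.2 kcal/mol barrier in electronic energy above the separated molecules at ωB97M-V/def2-TZVP//B3LYP-D3(BJ)/def2-SVP in the gas phase.

We walk through the kinds of energy next. Zero-point energy is the vibrational energy that a molecule keeps even in its ground vibrational state. With it included we write an 18.0 kcal/mol barrier in electronic energy with zero-point energy above the separated molecules at ωB97M-V/def2-TZVP//B3LYP-D3(BJ)/def2-SVP in the gas phase. The thermal terms bring us to a 17.5 kcal/mol barrier in enthalpy above the separated molecules at ωB97M-V/def2-TZVP//B3LYP-D3(BJ)/def2-SVP in the gas phase. What happens at the free energy? There we write a 30.9 kcal/mol barrier in free energy (harmonic, 1 atm) above the separated molecules at ωB97M-V/def2-TZVP//B3LYP-D3(BJ)/def2-SVP in the gas phase, and going from electronic energy to free energy (harmonic, 1 atm) at B3LYP-D3(BJ)/def2-SVP in the gas phase raises the barrier, counted from the separated molecules, by 13.7 kcal/mol. With the low modes treated differently the same saddle point has a 31.2 kcal/mol barrier in free energy (low modes after Grimme, 1 atm) above the separated molecules at ωB97M-V/def2-TZVP//B3LYP-D3(BJ)/def2-SVP in the gas phase.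

What do other levels make of the same geometries? Side by side, with the saddle point and the minima on both sides kept as optimised at B3LYP-D3(BJ)/def2-SVP, the barrier in electronic energy above the separated molecules in the gas phase comes to 16.1 kcal/mol at B3LYP-D3(BJ)/def2-SVP, 14.8 kcal/mol at B3LYP-D3(BJ)/6-31G(d), 14.5 kcal/mol at M06-2X/6-31G(d), 20.2 kcal/mol at ωB97X-D/def2-TZVP and 17.2 kcal/mol at ωB97M-V/def2-TZVP. Against the geometry's own level, going from B3LYP-D3(BJ)/def2-SVP to ωB97X-D/def2-TZVP//B3LYP-D3(BJ)/def2-SVP, in electronic energy in the gas phase, raises the barrier, counted from the separated molecules, by 4.1 kcal/mol. In the other direction, going from B3LYP-D3(BJ)/def2-SVP to M06-2X/6-31G(d)//B3LYP-D3(BJ)/def2-SVP, in electronic energy in the gas phase, lowers the barrier, counted from the separated molecules, by 1.6 kcal/mol.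

One line is still open on the board, the standard state. With that changed, we end on a 29.3 kcal/mol barrier in free energy (low modes after Grimme, 1 M) above the separated molecules at ωB97M-V/def2-TZVP//B3LYP-D3(BJ)/def2-SVP in the gas phase.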